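Two bonds have to be made in `C1CC1[N+:9](=[CH2:7])[O-:2].CC[C:8]#[C:1]C(C)=O>>CC[C:8]1=[C:1](C(C)=O)[CH2:7][N:9](C2CC2)[O:2]1`: C7-C1 and O2-C8. Nothing breaks outright in the drawing. C7-N9 drops to a single bond, and C1-C8, a triple bond on the left, stands as a double bond in the product.

Let us read the two molecules on the board. In the first, C7 is a methylene end joined to N9, N9 carries the cyclopropyl ring and a formal positive charge, and O2 carries the formal negative charge. In the second, C1 bears the acetyl group and C8 bears the ethyl group. C7 joins C1 and O2 joins C8, so C7, N9, O2, C8 and C1 make up a five-membered ring in the product, with the acetyl group on the ring carbon next to C7 and the ethyl group on the ring carbon next to O2. The step drawn here, read from left to right, is a 1,3-dipolar cycloaddition of a nitrone to an alkyne.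

At the saddle point the reacting atoms form a ring of five atoms. That saddle point and the minima on both sides are optimised at B3LYP-D3(BJ)/def2-SVP, and every other level we discuss is a single point on those structures. How high is this one saddle point at each level? What does going from the geometry's own level to each of the others do to that number? We fix the convention now. The setting, unless another is named: electronic energy, B3LYP-D3(BJ)/def2-SVP, the gas phase, with a barrier measured from the separated molecules.

We begin with the dispersion term on its own. At B3LYP-D3(BJ)/def2-SVP, in electronic energy, the D3(BJ) dispersion term lowers the barrier, counted from the separated molecules, by 8.9 kcal/mol. Now we change the basis set and keep the rest. With B3LYP-D3(BJ)/def2-SVP as the reference, B3LYP-D3(BJ)/6-31G(d)//B3LYP-D3(BJ)/def2-SVP moves the barrier, counted from the separated molecules, by no more than 0.5 kcal/mol, in electronic energy in the gas phase: the two values count as about the same. For the last comparison we change functional and basis set in one move. With B3LYP-D3(BJ)/def2-SVP as the reference, ωB97X-D/6-311+G(d,p)//B3LYP-D3(BJ)/def2-SVP gives a barrier, counted from the separated molecules, that is 5.4 kcal/mol higher, in electronic energy in the gas phase.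

With the shifts on the board, we write the barriers themselves in that same order, the geometry's own level in front. Level after level on the same structures (the saddle point and the minima on both sides, from B3LYP-D3(BJ)/def2-SVP), the barrier in electronic energy above the separated molecules in the gas phase reads 4.8 kcal/mol at B3LYP-D3(BJ)/def2-SVP, 13.7 kcal/mol at B3LYP/def2-SVP, 4.3 kcal/mol at B3LYP-D3(BJ)/6-31G(d) and 10.2 kcal/mol at ωB97X-D/6-311+G(d,p).

Now the other end of the step, with the ring closed. What separates the two sides at each level? We start the column with a -58.2 kcal/mol reaction energy in electronic energy between the separate, relaxed molecules of the two sides at B3LYP-D3(BJ)/def2-SVP in the gas phase. Next comes a -50.2 kcal/mol reaction energy in electronic energy between the separate, relaxed molecules of the two sides at B3LYP/def2-SVP//B3LYP-D3(BJ)/def2-SVP in the gas phase. The column ends with a -59.8 kcal/mol reaction energy in electronic energy between the separate, relaxed molecules of the two sides at B3LYP-D3(BJ)/6-31G(d)//B3LYP-D3(BJ)/def2-SVP in the gas phase, and then a -57.2 kcal/mol reaction energy in electronic energy between the separate, relaxed molecules of the two sides at ωB97X-D/6-311+G(d,p)//B3LYP-D3(BJ)/def2-SVP in the gas phase.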